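The question is how high the barrier of this step lies and which number deserves that name. In `C[B:2](C)[C@@H:6]1[CH:5]=[CH:1][C:4](c2ccncc2)=[CH:9]1>>C[B:2](C)[C@H:5]1[CH:6]=[CH:9][C:4](c2ccncc2)=[CH:1]1`, a dimethylboryl group sits on the saturated ring carbon C6, which is bonded to C5 and C9 in a five-membered ring. C5 is doubly bonded to C1, C9 is doubly bonded to C4, and C4 carries a pyridyl ring. As drawn, B2-C5 forms, B2-C6 breaks, C6-C9 rises to a double bond, C1-C4 rises to a double bond, C5-C1 drops to a single bond and C4-C9 drops to a single bond.

The step drawn here, read from left to right, is a [1,5]-sigmatropic shift of a boryl group around a cyclopentadiene ring. The two sides of this step are mirror images of one molecule, which a drawing without stereo marks does not show: the step is degenerate.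

The forecaster reasoned that boron could bridge C5 and C6 through its empty p-orbital. One would expect the migrating boron to stay partly bonded to both carbons, and the shift should be easy. The forecaster judged that the pyridyl ring at C4 would neither strongly help nor strongly hinder the reorganization. The forecaster reasoned that the two sides were mirror images, and it concluded that their energies would be equal.

What follows is electronic energy at ωB97M-V/def2-TZVP on geometries from B3LYP-D3(BJ)/def2-SVP in the gas phase wherever nothing else is named, with each barrier counted from the reactant at its lowest located minimum. The calculation finds a barrier in electronic energy above the reactant at its lowest located minimum at ωB97M-V/def2-TZVP//B3LYP-D3(BJ)/def2-SVP in the gas phase that comes to 3.8 kcal/mol. The blind forecast of 13.0 kcal/mol for the barrier in electronic energy above the reactant at its lowest located minimum at ωB97M-V/def2-TZVP//B3LYP-D3(BJ)/def2-SVP in the gas phase lies 9.2 kcal/mol over the calculated value.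

Zero-point energy comes next: the climb stands at a barrier in electronic energy with zero-point energy above the reactant at its lowest located minimum at ωB97M-V/def2-TZVP//B3LYP-D3(BJ)/def2-SVP in the gas phase that comes to 3.7 kcal/mol. For enthalpy the answer is a barrier in enthalpy above the reactant at its lowest located minimum at ωB97M-V/def2-TZVP//B3LYP-D3(BJ)/def2-SVP in the gas phase that comes to 3.2 kcal/mol. The quantity that fixes the rate of a step is the full thermodynamic cost of reaching the saddle point, with the entropy term included. The harmonic treatment of all modes yields a barrier in free energy (harmonic, 1 atm) above the reactant at its lowest located minimum at ωB97M-V/def2-TZVP//B3LYP-D3(BJ)/def2-SVP in the gas phase that comes to 4.8 kcal/mol. Going from electronic energy to free energy (harmonic, 1 atm) at B3LYP-D3(BJ)/def2-SVP in the gas phase moves the barrier, counted from the reactant at its lowest located minimum, by 1.0 kcal/mol, which counts as about the same. Treating the low modes after Grimme yields a barrier in free energy (low modes after Grimme, 1 atm) above the reactant at its lowest located minimum at ωB97M-V/def2-TZVP//B3LYP-D3(BJ)/def2-SVP in the gas phase that comes to 4.4 kcal/mol. With the other standard state, the harmonic treatment gives a barrier in free energy (harmonic, 1 M) above the reactant at its lowest located minimum at ωB97M-V/def2-TZVP//B3LYP-D3(BJ)/def2-SVP in the gas phase that comes to 4.8 kcal/mol, and the low-mode treatment gives a barrier in free energy (low modes after Grimme, 1 M) above the reactant at its lowest located minimum at ωB97M-V/def2-TZVP//B3LYP-D3(BJ)/def2-SVP in the gas phase that comes to 4.4 kcal/mol.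

The remaining question is where the count starts. So far the zero has been the reactant at its lowest located minimum. The minimum at the reactant end of the path is a starting point of its own. Counted from there, the step shows a barrier in electronic energy above the minimum at the reactant end of the path at ωB97M-V/def2-TZVP//B3LYP-D3(BJ)/def2-SVP in the gas phase that comes to 3.6 kcal/mol.

Where does the step lead? It ends with a 0.0 kcal/mol reaction energy in electronic energy between the minima at the two ends of the path at ωB97M-V/def2-TZVP//B3LYP-D3(BJ)/def2-SVP in the gas phase. The geometry method has a 0.0 kcal/mol reaction energy in electronic energy between the minima at the two ends of the path at B3LYP-D3(BJ)/def2-SVP in the gas phase. The calculation also holds a 0.0 kcal/mol reaction energy in electronic energy between the separate, relaxed molecules of the two sides at ωB97M-V/def2-TZVP//B3LYP-D3(BJ)/def2-SVP in the gas phase. The blind forecast of 0.0 kcal/mol for the reaction energy in electronic energy between the separate, relaxed molecules of the two sides at ωB97M-V/def2-TZVP//B3LYP-D3(BJ)/def2-SVP in the gas phase is exactly the calculated value and counts as a hit.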